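Let us put the two molecules on the board, `C=C[N:4]=[N+:5]=[N-:8]` and `C[C:1]#[C:6]CCC`, and note that both paths start from exactly this pair. The azide has three nitrogens in a row: N4 carries the vinyl group, N5 stands in the middle, and N8 is the terminal nitrogen. The alkyne offers two carbons: C1 carries the methyl group and C6 carries the propyl chain. Each path ties the two ends of the azide to the two alkyne carbons, and the paths differ only in which end meets which carbon.

We draw path 2 as `C=C[N:4]=[N+:5]=[N-:8].CCC[C:6]#[C:1]C>>C=C[n:4]1[n:5][n:8][c:1](C)[c:6]1CCC`. Here N4-C6 forms and N8-C1 forms, and the product `C=Cn1nnc(C)c1CCC` has the propyl chain on the ring carbon bonded to the vinyl-bearing nitrogen. We draw path 1 as `C=C[N:4]=[N+:5]=[N-:8].CCC[C:6]#[C:1]C>>C=C[n:4]1[n:5][n:8][c:6](CCC)[c:1]1C`. Here N4-C1 forms and N8-C6 forms, and the product `C=Cn1nnc(CCC)c1C` has the methyl group in that place. Each product has a ring of five atoms.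

Three questions go up on the board. How far have the new bonds come at each saddle point? How high is each barrier? Can we tell the two paths apart at all?

We begin with the bonds, and the bond orders are of Wiberg's kind, in the IAO basis and the charges are IAO charges, at B3LYP-D3(BJ)/def2-SVP. Let us walk along path 2 and look at the bond to the vinyl-bearing nitrogen. N4-C6 has made 20% of its change in bond order at the transition state of path 2. At the terminal nitrogen, N8-C1 has made 24% of its change in bond order. Now we walk along path 1 and ask the same of its two new bonds. N4-C1 has made 19% of its change in bond order at the transition state of path 1. At the terminal nitrogen, N8-C6 has made 24% of its change in bond order.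

Now for the barriers. What follows is electronic energy at ωB97M-V/def2-TZVP on geometries from B3LYP-D3(BJ)/def2-SVP in the gas phase, with each barrier counted from the separated molecules, wherever nothing else is named. We write the two paths side by side, and the barrier in electronic energy above the separated molecules at ωB97M-V/def2-TZVP//B3LYP-D3(BJ)/def2-SVP in the gas phase on path 1, 21.2 kcal/mol, and that on path 2, 21.4 kcal/mol, are about the same. How wide is the gap between them? The barrier in electronic energy above the separated molecules at ωB97M-V/def2-TZVP//B3LYP-D3(BJ)/def2-SVP in the gas phase of path 2 and that of path 1 lie 0.2 kcal/mol apart, which counts as about the same. That brings us to the verdict on the board: path 1 and path 2 lie too close to name a winner.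

What can we say of the saddle points themselves? We return to path 2 and ask how its two new bonds stand against each other. N8-C1 and N4-C6 are about equally far along at the transition state of path 2. And where do the saddle points sit along their paths? The transition state is early in both paths.

Next we turn to the charges, beginning with the two ends of the azide. The two paths are about the same in the charge on N4 and the charge on N8, all at the transition state. The alkyne carbons come next. Path 1 shows a charge of -0.01 e on C1 at the transition state of path 1 and a charge of -0.06 e on C6. Path 2 shows a charge of -0.01 e on C6 at the transition state of path 2 and a charge of -0.05 e on C1.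

The two products are ring isomers, and we can set their energies beside each other. The reaction energy in electronic energy between the separate, relaxed molecules of the two sides at ωB97M-V/def2-TZVP//B3LYP-D3(BJ)/def2-SVP in the gas phase on path 1, -71.1 kcal/mol, and that on path 2, -70.9 kcal/mol, are about the same. Last, we look at the barriers once more, with the energies taken from the geometry calculation itself: the barrier in electronic energy above the separated molecules at B3LYP-D3(BJ)/def2-SVP in the gas phase on path 1, 14.9 kcal/mol, and that on path 2, 15.3 kcal/mol, are about the same.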